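Question: what does the step `C[C:1](=[O:7])[N:5](c1ccccc1)[SiH3:4]>>C/[C:1]([O:7][SiH3:4])=[N:5]\c1ccccc1` do to its bonds, and what margin belongs on a further step of its class? In the reactant `C[C:1](=[O:7])[N:5]([SiH3:4])c1ccccc1`, nitrogen N5 carries three groups: a phenyl ring, a silyl group made up of Si4 and its three hydrogens, and the acyl carbon C1. C1 bears a methyl group and a double bond to O7, and the molecule is an amide. As drawn, from left to right, this step is a 1,3-shift of a silyl group from nitrogen to oxygen. The product `C/[C:1](=[N:5]\c1ccccc1)[O:7][SiH3:4]` is a silyl imidate. Its oxygen O7 stands between C1 and Si4, and its nitrogen N5 has two partners, C1 and the phenyl ring. The new bond on the product side is Si4-O7, which joins silicon to the oxygen of the reactant's carbonyl group. The bond that is gone is Si4-N5, which leaves N5 with no bond to silicon. In the drawing, N5-C1 rises to a double bond, and C1-O7 drops to a single bond. The comparison is of electronic energies in the gas phase; the geometries come from B3LYP-D3(BJ)/def2-SVP and stay the same at both levels; each reaction energy is taken between the reactant and the product, each at its lowest located minimum. For this step the calculation gives a reaction energy of 0.1 kcal/mol at M06-2X/def2-TZVP and of 1.5 kcal/mol at ωB97M-V/def2-TZVP: a shift of +1.4 kcal/mol. In this class, with 198 steps counted, the shift has its median at +0.9 kcal/mol; +0.5 kcal/mol to +1.4 kcal/mol holds eight of ten; this step, one of those counted, lies at the upper end of that span. For a further step in this class, add 0.9 kcal/mol to the value at M06-2X/def2-TZVP, and the result estimates its reaction energy at ωB97M-V/def2-TZVP, allowing 0.5 kcal/mol, that span's farthest reach from its median; what the margin covers is the shift's spread among the counted steps, not the error of either level. Applied to this step, the rule turns 0.1 kcal/mol into 1.0 kcal/mol (plus 0.9 kcal/mol); the value computed at ωB97M-V/def2-TZVP is 1.5 kcal/mol; the difference, 0.5 kcal/mol, is inside the margin.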